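Start with the two molecules as drawn. The diene `[CH2:4]=[CH:3][CH:7]=[CH2:6]` is a chain of four carbons with double bonds C4-C3 and C7-C6, joined through C3-C7, and its end carbons C4 and C6 carry hydrogen alone. The other partner, `CS(=O)(=O)/[CH:9]=[CH:2]/C`, has one double bond, C2-C9, with a different group on each of its carbons: C2 bears a methyl group and C9 a methylsulfonyl group, a sulfur with two oxygens and a methyl of its own. As drawn, these two groups stand trans across C2-C9.

What has to happen between them? The end carbons of the chain must reach the two carbons of the other molecule, C4 going to C2 and C6 going to C9. Written out, the reaction is `[CH2:4]=[CH:3][CH:7]=[CH2:6].CS(=O)(=O)/[CH:9]=[CH:2]/C>>CS(=O)(=O)[C@@H:9]1[CH2:6][CH:7]=[CH:3][CH2:4][C@H:2]1C`. Two bonds form, C4-C2 and C6-C9, and a ring of six carbons closes in the product `C[C@@H:2]1[CH2:4][CH:3]=[CH:7][CH2:6][C@H:9]1S(C)(=O)=O`, with C9 keeping the methylsulfonyl group and C2 the methyl group. C3-C7 rises to a double bond. C4-C3 drops to a single bond, C7-C6 drops to a single bond and C2-C9 drops to a single bond.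

So where is the fork? Both paths make exactly these bonds and end at this same product, and on each of them the reacting atoms form a ring of six atoms at the transition state. They go by two names: one is the exo path, the other the endo path.

From the structures alone, which path should have the lower barrier? The forecaster judged that the matter would lie between the size of the sulfonyl group and the attraction of its oxygens to the diene backbone. It reasoned that those oxygens would carry partial negative charge near that backbone. The forecaster argued that this polar pull would outweigh the size of the group. The forecaster expected that the endo path would have the lower barrier, and it guessed a figure for the gap between the two.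

For the energies, the level is ωB97M-V/def2-TZVP//B3LYP-D3(BJ)/def2-SVP in the gas phase and the energies are given in electronic energy, unless something else is named; a barrier is counted from the separated molecules. On the order of the two paths, the blind forecast that the endo path would have the lower barrier does not hold: the barrier in electronic energy above the separated molecules at ωB97M-V/def2-TZVP//B3LYP-D3(BJ)/def2-SVP in the gas phase on the exo path, 18.0 kcal/mol, is lower than that on the endo path, 19.2 kcal/mol. The blind forecast of 1.0 kcal/mol for the gap by which the endo path would lie below the other, both barriers taken in electronic energy above the separated molecules at ωB97M-V/def2-TZVP//B3LYP-D3(BJ)/def2-SVP in the gas phase, came out 2.2 kcal/mol too large.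

Where does that leave the pair? The exo path is favoured over the endo path, of the paths computed. In numbers, the barrier in electronic energy above the separated molecules at ωB97M-V/def2-TZVP//B3LYP-D3(BJ)/def2-SVP in the gas phase of the endo path lies 1.2 kcal/mol above that of the exo path. The two paths share their product, and the reaction energy in electronic energy between the separate, relaxed molecules of the two sides at ωB97M-V/def2-TZVP//B3LYP-D3(BJ)/def2-SVP in the gas phase on the exo path, -46.9 kcal/mol, and that on the endo path, -46.9 kcal/mol, are about the same. The barrier in electronic energy above the separated molecules at B3LYP-D3(BJ)/def2-SVP in the gas phase on the exo path, 9.5 kcal/mol, and that on the endo path, 10.5 kcal/mol, are about the same.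

What do the two transition states look like? The forming bonds come in here, and the bond orders are of Wiberg's kind, in the IAO basis, at B3LYP-D3(BJ)/def2-SVP. How far have these bonds come? The mean share of their change in bond order that the two forming bonds have made at the exo transition state, 35%, and that at the endo transition state, 34%, are about the same, and the transition state is early in both paths.

Now each structure on its own. On the exo path, C6-C9 at the exo transition state, 2.34 Å, is longer than C4-C2, 2.20 Å, with a synchronicity of 0.92 at the exo transition state. On the endo path, C4-C2 at the endo transition state, 2.26 Å, and C6-C9, 2.28 Å, are about the same, with a synchronicity of 0.97 at the endo transition state. At this saddle point, C4-C2 and C6-C9 are about equally far along at the endo transition state.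

Next, the two structures side by side, one bond at a time. For the bond from C4 to C2, C4-C2 at the endo transition state, 2.26 Å, is longer than that bond at the exo transition state, 2.20 Å. For the bond from C6 to C9, C6-C9 at the exo transition state, 2.34 Å, is longer than that bond at the endo transition state, 2.28 Å.

Does the C4-C2 distance at the transition state go along with the barrier here?

In this pair the lower barrier in electronic energy above the separated molecules at ωB97M-V/def2-TZVP//B3LYP-D3(BJ)/def2-SVP in the gas phase goes with the shorter C4-C2 distance at the transition state.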